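`C[CH:9]=[N+:6]=[N-:5].c1coc([C:3]#[CH:7])n1>>C[C@H:9]1[N:6]=[N:5][C:3](c2ncco2)=[CH:7]1`

`[CH2:9]=[N+:6]=[N-:5].c1coc([C:3]#[CH:7])n1>>c1coc([C:3]2=[CH:7][CH2:9][N:6]=[N:5]2)n1`

Taken from left to right as drawn, the one reaction is a 1,3-dipolar cycloaddition of a diazo compound to an alkyne and so is the other.

Single change between the two structures: the group on C9, a methyl group in the methyl member, a hydrogen in the hydrogen member. Left-hand side, both members: two separate molecules. One is the diazo compound, chain C9, N6, N5, with C9 at the carbon end, a positive formal charge on N6 and a negative one on N5. The other is the alkyne, with C7 at its terminal end bearing a hydrogen and C3 carrying the oxazole ring. Right-hand side, both members: one molecule, a ring of five atoms running C9, N6, N5, C3, C7, with the oxazole ring as a substituent on C3. Two bonds form, C9-C7 and N5-C3, and they close the ring. No bond is gone outright. C9-N6 drops to a single bond, C7-C3 drops to a double bond, and the formal charges on N6 and N5 are gone. Now the group. It sits on C9 on both sides, directly on an atom whose bonds change: on the left C9 is the carbon end of the diazo chain, on the right it is the ring carbon between N6 and C7. In the methyl member's product C9 is a stereocentre as drawn; the hydrogen member's product has a ring methylene there.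

The level B3LYP-D3(BJ)/def2-SVP and electronic energy are common to the four reaction energies; the structures of reactants and products were optimised once, in the gas phase, and both media use them; reaction energies are ranked with their signs, the more negative being the lower, and not ranked at 1.0 kcal/mol or less apart; for both members the reaction energy is taken between the separate, relaxed molecules of the two sides, right-hand side less left-hand side.

For the reaction energy in the gas phase the calculation returns -58.5 kcal/mol for the methyl member and -57.3 kcal/mol for the hydrogen member: the methyl member is lower in reaction energy by 1.2 kcal/mol.

Taken in a conductor-like polarizable continuum model of toluene, the reaction energy is -59.1 kcal/mol in the methyl member's case and -58.0 kcal/mol in the hydrogen member's, so that the methyl member lies 1.1 kcal/mol lower.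

On paper, the hydrogen member's reaction forwards and the methyl member's backwards add up to an exchange, whose energy is the hydrogen member's reaction energy less the methyl member's.

The methyl member's reaction energy shifts by -0.6 kcal/mol between the gas phase and the conductor-like model of toluene; the hydrogen member's shifts by -0.7 kcal/mol; the difference reads +1.2 kcal/mol in the gas phase and +1.1 kcal/mol in the conductor-like model of toluene and so changes by 0.1 kcal/mol.

In this class, where 329 pairs of 315 reactions are counted, the median sizes are 0.5 kcal/mol for the shift of a reaction energy and 0.3 kcal/mol for the change of a difference; in eight pairs out of ten the change stays at 0.8 kcal/mol or less; a lower member is named in the gas phase in 261 pairs; in the conductor-like model of toluene that member stays lower in 241, gives way in none, and the call is too close in 20; this pair was itself counted.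

For a pair of the class that was not counted, estimate the difference in the conductor-like model of toluene by the one in the gas phase; eight times out of ten the two lie within 0.8 kcal/mol; the lower member stays the lower in 241 of 261 pairs that can be ranked; single reaction energies are shifted more, but less than twice as much: 0.5 kcal/mol against 0.3 kcal/mol in the median; agreement between the two settings is counted; the accuracy of the continuum model is a separate matter.

This pair's own difference changes by 0.1 kcal/mol between the two settings, within the rule's 0.8 kcal/mol; the ranking is the same both times: the methyl member lies lower in the gas phase and in the conductor-like model of toluene.

How often such an estimate holds was counted on some computed cases of the class; for further cases it may hold less often.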